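Start with the step as it is drawn: `Clc1cccc([N:1]=[N+:2]=[N-:6])c1.C1CC1[C:5]#[CH:9]>>Clc1cccc(-[n:1]2[n:2][n:6][cH:9][c:5]2C2CC2)c1`. Which groups sit on the reacting atoms? On the azide side, N1 carries the benzene ring, whose chlorine stands meta to N1, while N2 in the middle bears the formal plus charge and N6 at the end bears the formal minus charge and has no other substituent. On the other partner, the triple bond runs between C5 and C9: C5 carries the cyclopropyl ring and C9 carries a hydrogen. What has to happen? Two bonds form, N1-C5 and N6-C9, and they close a five-membered ring of N1, N2, N6, C9 and C5. Look at the product and you see the aryl ring and the cyclopropyl ring on neighbouring ring atoms, N1 and C5. The step drawn here, read from left to right, is a 1,3-dipolar cycloaddition of an azide to an alkyne.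

The saddle point of this step and the minima on both sides were optimised at B3LYP-D3(BJ)/def2-SVP, and every other level you meet here is a single point on those geometries. So two questions are open. How high is the barrier? And how far does its number differ from one level to another? Unless something else is named, an energy here is an electronic energy at B3LYP-D3(BJ)/def2-SVP in the gas phase and a barrier is counted from the separated molecules.

Take the shifts before the barriers. Begin with the dispersion term: at B3LYP-D3(BJ)/def2-SVP, in electronic energy, the D3(BJ) dispersion term lowers the barrier, counted from the separated molecules, by 7.4 kcal/mol. Now take the third level: with B3LYP-D3(BJ)/def2-SVP as the reference, ωB97M-V/def2-TZVP//B3LYP-D3(BJ)/def2-SVP gives a barrier, counted from the separated molecules, that is 6.3 kcal/mol higher, in electronic energy in the gas phase. And the barriers themselves? In the same order of levels, the barrier in electronic energy above the separated molecules in the gas phase, always with the saddle point and the minima on both sides as optimised at B3LYP-D3(BJ)/def2-SVP, comes to 12.8 kcal/mol at B3LYP-D3(BJ)/def2-SVP, 20.2 kcal/mol at B3LYP/def2-SVP and 19.1 kcal/mol at ωB97M-V/def2-TZVP.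

Now look at the two sides of the step, each as separate molecules. The optimised structures lead to a reaction energy of -70.1 kcal/mol between the separate, relaxed molecules of the two sides, in electronic energy at B3LYP-D3(BJ)/def2-SVP in the gas phase. On the same structures, the second level brings a reaction energy of -62.2 kcal/mol between the separate, relaxed molecules of the two sides, in electronic energy at B3LYP/def2-SVP//B3LYP-D3(BJ)/def2-SVP in the gas phase. The third level comes to a reaction energy of -71.1 kcal/mol between the separate, relaxed molecules of the two sides, in electronic energy at ωB97M-V/def2-TZVP//B3LYP-D3(BJ)/def2-SVP in the gas phase.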